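Which bonds have to be made and broken between the labelled atoms in `C/[N:1]=[N+:7](\C)[N-:3]C(=O)C(F)(F)F.CC(C)[C:5]#[CH:6]>>CC(C)[C:5]1=[CH:6][N:3](C(=O)C(F)(F)F)[N:7](C)[N:1]1C`, and what stands at each reacting atom?

The step drawn here, read from left to right, is a 1,3-dipolar cycloaddition of an azimine to an alkyne.

Two bonds have to be made, N1-C5 and N3-C6. The drawing has no bond that breaks. N1-N7 drops to a single bond from the double bond of the azimine, and C5-C6 drops to a double bond from the triple bond of the alkyne. The azimine is a chain of three nitrogen atoms, with N7 in the middle and N1 and N3 at the ends. N1 carries a methyl group. N7 carries a second methyl group and the formal positive charge, and a single bond joins it to N3. N3 carries the formal negative charge and a trifluoroacetyl group, attached through the carbonyl carbon. The alkyne is a terminal one: C6 carries a hydrogen, and C5 carries an isopropyl group. The product is a neutral five-membered ring made up of C5, C6, N3, N7 and N1. In that ring each of the three nitrogen atoms has three single bonds and no formal charge.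

As its zero a barrier has the separated molecules; the barriers told here are electronic energies, all at B3LYP-D3(BJ)/def2-SVP; the geometries are those optimised in the gas phase, and a solvent model enters by single-point energies on them. In the gas phase this step's barrier is 5.8 kcal/mol; in a conductor-like polarizable continuum model of toluene it is 8.8 kcal/mol, a shift of +3.0 kcal/mol with the change of medium. In the class as counted, 406 steps, the median shift of the barrier is +2.0 kcal/mol; eight of ten lie between +0.8 kcal/mol and +3.3 kcal/mol; this step belongs to those counted and lies within that span. As for a further step of this class, the estimate of the barrier in the conductor-like model of toluene is the value in the gas phase plus 2.0 kcal/mol; the margin that goes with the estimate is 1.3 kcal/mol, the span's greatest distance from the median; the margin is as wide as the shift scatters in the class and says nothing of a model's accuracy; more than half of the median shift is margin here (1.3 kcal/mol of 2.0 kcal/mol): the direction carries to a further step, the size much less so. With this step's own numbers the rule reads 5.8 kcal/mol plus 2.0 kcal/mol, or 7.8 kcal/mol, beside 8.8 kcal/mol computed in the conductor-like model of toluene, so that 1.0 kcal/mol lies between the two, inside the margin; with nothing added the gap would be 3.0 kcal/mol.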